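The structure under study is `CO[C@@](c1n(cnc1)C)(c1[cH:10][c:3]2[c:4](-[c:1]3[c:2](c(cc[cH:5]3)Cl)[CH3:9])[cH:7]c(=O)n(C)c2cc1)c1ccc(cc1)Cl`. Behind the energies and structures stands OrbMol v2, which is a neural network potential. The walk begins at the stereocentre, a saturated carbon that carries a methoxy group, a chlorophenyl ring with its chlorine opposite the attachment point, and a methylimidazole ring. The fourth bond from this carbon leads into the benzene ring of a quinolinone. Along that ring the path reaches the carbon that bears H10, and this carbon is bonded to C3. The neighbouring pyridone ring holds a nitrogen with a methyl group, a carbonyl carbon, then C7 and C4. From C4 a single bond runs to C1 of an outer benzene ring, which also carries a chlorine atom on the carbon beyond C2. The moving part is this bond, C4-C1, and the rest of the skeleton rides along with its own ring. What happens here is a biaryl-type turn through the plane. Around C4-C1, C2 bears a methyl group, C5 bears a hydrogen, C3 belongs to a fused ring and C7 bears a hydrogen.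

The drawing gives the connections and leaves the shape open. Which edges of the rings meet as they pass through the plane? How far do the ring planes turn along the way, and which hydrogens come nearest? Does the bond C4-C1 itself respond? What does the passage cost, and does either form lie lower? The potential stands in for ωB97M-V in def2-TZVPD.

At the start the angle between the two ring planes is about 70°, at the transition state 8°, at the end about 75°. At the transition state C3 faces C5 and C7 faces C2. The torsion C3-C4-C1-C2 is 171° at the saddle point. On the edge where C3 faces C5, the closest contact at the transition state is H10···H5 at 1.72 Å. At the transition state, where C7 meets C2, H7···H9 is down to 2.00 Å. C4-C1 is 1.51 Å at the saddle, against 1.49 Å at the start and 1.49 Å at the end. The angle C7-C4-C1 goes from 122° through 121° at the saddle point to 122°.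

The scale is gas-phase electronic energy, from the starting form. The passage crosses a saddle point 23.2 kcal/mol above the start. A single initial conformer lies behind the barrier. End minus start is 0.3 kcal/mol, too little to call one the lower. Only this passage was computed, not the one that brings C3 past C2.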